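`N[C:8](N)([OH:4])[CH2:3][O:5]O`

What barrier does this step have at each of two levels of theory, where does it stand in its class, and what allowance does that leave for a next step of the class? C8 carries two amino groups and the hydroxyl oxygen O4, and its neighbour C3 is a methylene carbon carrying the hydroperoxy group through O5: `N[C:8](N)([OH:4])[CH2:3][O:5]O>>N[C:8](N)([O:5]O)[CH2:3][OH:4]`. In this step, as in every member of its class, two carbon-oxygen bonds form and two carbon-oxygen bonds break; the members are steps that start from one molecule, all from two public data sets and recomputed here. For the class it counts which bonds change and which of them share an atom, nothing else in the molecule; no member has more than 9 non-hydrogen atoms. The reactant is one open-chain molecule, uncharged as drawn. C8 has four non-hydrogen neighbours and no hydrogen: the two amino nitrogens, O4 and C3. O4 bears one hydrogen, and C3 bears two. O5 is bonded to the terminal peroxide oxygen, which bears a hydrogen. The bonds that break are C8-O4 and C3-O5, and O4 and O5 trade places between C3 and C8. At the saddle point C3, O4, C8 and O5 form a ring of four atoms. In the product C8 bears the hydroperoxy group through the new C8-O5 bond, and C3 bears a hydroxyl group through the new C3-O4 bond. The geometries come from B3LYP-D3(BJ)/def2-SVP; the barriers, electronic energies in the gas phase, count from the minimum at the reactant end of the path. This step's barrier reads 57.6 kcal/mol at B3LYP/def2-SVP and 57.3 kcal/mol at B3LYP-D3(BJ)/def2-SVP, a move by -0.3 kcal/mol. Among the 127 steps of its class computed alike the median move is -0.3 kcal/mol; between -0.6 kcal/mol and 0.0 kcal/mol lie eight of ten: this step lies inside that span. In the median the class hardly moves, by -0.3 kcal/mol: what matters is the allowance; the barrier at B3LYP-D3(BJ)/def2-SVP of a next step computed alike is estimated by its barrier at B3LYP/def2-SVP with the class's median added, give or take 0.3 kcal/mol: in the class itself that held for eight of ten or more of the steps. This step's own barriers, 57.6 kcal/mol at B3LYP/def2-SVP and 57.3 kcal/mol at B3LYP-D3(BJ)/def2-SVP, differ by 0.3 kcal/mol; adding the median gives 57.3 kcal/mol and leaves 0.0 kcal/mol: within the allowance. This step is itself among the 127 steps counted.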